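In `Cl[C:6]#[N+:1][N-:9]c1ccccc1` the carbon C6 carries a chlorine and the nitrogen N9 carries a phenyl ring, with N1 between them. In `c1ccc([C:8]#[CH:3])nc1` the internal carbon C8 bears a pyridine ring, and the terminal carbon C3 carries one hydrogen. The step as drawn is `Cl[C:6]#[N+:1][N-:9]c1ccccc1.c1ccc([C:8]#[CH:3])nc1>>Cl[c:6]1[n:1][n:9](-c2ccccc2)[cH:3][c:8]1-c1ccccn1`. The step drawn here, read from left to right, is a 1,3-dipolar cycloaddition of a nitrile imine to an alkyne. Two bonds form, C6-C8 and N9-C3, and the product `Clc1nn(-c2ccccc2)cc1-c1ccccn1` has a ring of five atoms.

The forecaster judged this dipole reactive and the alkyne a decent partner. It expected the chlorine to make C6 more electrophilic and thereby help its attack on C8. The pyridine ring on C8 was thought to add resistance at that end. The forecaster reasoned that this path joins the two substituted ends, and that it should lie slightly above the most favorable orientation of the partners. Two new sigma bonds and an aromatic ring were expected to outweigh the two pi bonds lost. Contact between the chlorine, the pyridine ring and the adjacent hydrogen was expected to cost something, but the forecaster reasoned that the gain from aromatization should dominate.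

What remains is the height of the saddle point. Unless something else is named, an energy here is an electronic energy at ωB97M-V/def2-TZVP on geometries from B3LYP-D3(BJ)/def2-SVP in the gas phase, and a barrier is counted from the separated molecules. The calculation finds a barrier in electronic energy above the separated molecules at ωB97M-V/def2-TZVP//B3LYP-D3(BJ)/def2-SVP in the gas phase that comes to 4.4 kcal/mol. On this height, the blind forecast of 13.0 kcal/mol for the barrier in electronic energy above the separated molecules at ωB97M-V/def2-TZVP//B3LYP-D3(BJ)/def2-SVP in the gas phase lies 8.6 kcal/mol over the calculated value. With zero-point energy included, the saddle point stands at a barrier in electronic energy with zero-point energy above the separated molecules at ωB97M-V/def2-TZVP//B3LYP-D3(BJ)/def2-SVP in the gas phase that comes to 4.7 kcal/mol. Enthalpy brings a barrier in enthalpy above the separated molecules at ωB97M-V/def2-TZVP//B3LYP-D3(BJ)/def2-SVP in the gas phase that comes to 4.7 kcal/mol. Passing to free energy, one meets a barrier in free energy (harmonic, 1 atm) above the separated molecules at ωB97M-V/def2-TZVP//B3LYP-D3(BJ)/def2-SVP in the gas phase that comes to 16.6 kcal/mol. The treatment of low modes then enters, with a barrier in free energy (low modes after Grimme, 1 atm) above the separated molecules at ωB97M-V/def2-TZVP//B3LYP-D3(BJ)/def2-SVP in the gas phase that comes to 18.4 kcal/mol. A standard state for dissolved molecules fixes the reference concentration of each species in place of a reference pressure. On that footing the harmonic treatment yields a barrier in free energy (harmonic, 1 M) above the separated molecules at ωB97M-V/def2-TZVP//B3LYP-D3(BJ)/def2-SVP in the gas phase that comes to 14.7 kcal/mol. The low-mode treatment yields a barrier in free energy (low modes after Grimme, 1 M) above the separated molecules at ωB97M-V/def2-TZVP//B3LYP-D3(BJ)/def2-SVP in the gas phase that comes to 16.5 kcal/mol.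

The count can also start at the minimum where the two partners already lie together. That zero yields a barrier in electronic energy above the complex of the two partners at ωB97M-V/def2-TZVP//B3LYP-D3(BJ)/def2-SVP in the gas phase that comes to 10.4 kcal/mol. Its free-energy counterpart is a barrier in free energy (harmonic, 1 atm) above the complex of the two partners at ωB97M-V/def2-TZVP//B3LYP-D3(BJ)/def2-SVP in the gas phase that comes to 11.4 kcal/mol. Counted from the complex of the two partners the barrier in electronic energy at B3LYP-D3(BJ)/def2-SVP in the gas phase is 9.1 kcal/mol higher than counted from the separated molecules. The depth of the complex is no sharp number here: in a double-zeta basis close partners borrow each other's basis functions, and that lowers both the complex and the transition state by a few kcal/mol against the separated molecules.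

As for the driving force, the blind forecast of -68.0 kcal/mol for the reaction energy in electronic energy between the separate, relaxed molecules of the two sides at ωB97M-V/def2-TZVP//B3LYP-D3(BJ)/def2-SVP in the gas phase lies 51.8 kcal/mol over the calculated value. The separate molecules give a reaction energy of -119.8 kcal/mol in electronic energy between the separate, relaxed molecules of the two sides at ωB97M-V/def2-TZVP//B3LYP-D3(BJ)/def2-SVP in the gas phase. The path itself ends with a reaction energy of -110.9 kcal/mol in electronic energy between the minima at the two ends of the path at ωB97M-V/def2-TZVP//B3LYP-D3(BJ)/def2-SVP in the gas phase. The geometry method has a reaction energy of -104.6 kcal/mol in electronic energy between the minima at the two ends of the path at B3LYP-D3(BJ)/def2-SVP in the gas phase.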